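The diazo compound `C[CH:2]=[N+:7]=[N-:9]` has a carbon, C2, that carries a methyl group and one hydrogen and is doubly bonded to N7. N7 bears the formal positive charge and is doubly bonded to the terminal nitrogen N9, which bears the formal negative charge. The alkene `COC(=O)[CH:1]=[C:3](C)C` has two different ends. C1 carries one hydrogen and the methyl ester group, whose carbonyl carbon is attached directly to it; C3 carries two methyl groups and no hydrogen. The chain C2, N7, N9 has an atom at each end that can take a new bond, and C1 and C3 are the two atoms of the double bond that can receive them. The reaction as drawn is `C[CH:2]=[N+:7]=[N-:9].COC(=O)[CH:1]=[C:3](C)C>>COC(=O)[C@@H:1]1[N:9]=[N:7][C@@H:2](C)[C:3]1(C)C`. Read from left to right, it joins the ends of the chain to the ends of the double bond: C2 bonds to C3, and N9 bonds to C1. The carbon bearing the methyl group of the diazo compound thus meets the carbon with two methyl groups, and the terminal nitrogen meets the carbon bearing the ester. The product `COC(=O)[C@@H:1]1[N:9]=[N:7][C@@H:2](C)[C:3]1(C)C` is a five-membered ring of C1, N9, N7, C2 and C3 in that order, with a nitrogen-nitrogen double bond. It bears no formal charges. C3 stands in the ring between the two stereocentres C1 and C2, each of which carries one hydrogen. The ester group and the methyl groups stay intact as drawn. At the saddle point the reacting atoms form a ring of five atoms, and the ester carbonyl group is s-cis to the reacting C1-C3 double bond.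

Energies are electronic, at B3LYP-D3(BJ)/def2-SVP; the barrier is counted from the complex of the two partners; each number in a solvent rests on single points at the gas-phase geometries and is set against the gas phase; 0.5 kcal/mol or less counts as about the same. For this step the calculation gives a barrier of 16.6 kcal/mol in the gas phase. With the conductor-like model, acetonitrile lowers the barrier by 1.0 kcal/mol; toluene lowers it by 0.6 kcal/mol. The nitrogens N7 and N9 are the only two ring atoms of the product that are not carbon. With SMD, acetonitrile lowers the barrier by 0.6 kcal/mol; toluene leaves it unchanged to the tenth of a kcal/mol: the second counts as about the same as in the gas phase. The two continuum models part most for toluene: SMD gives a barrier 0.6 kcal/mol higher than the conductor-like model. In the product as drawn, the ester group stands on C1, next to the ring nitrogen N9. By charge is meant the IAO charge. The labelled atoms are the alkene carbons C1 and C3, the diazo carbon C2 and the nitrogens N7 and N9: C2-C3 forms and N9-C1 forms, while C2-N7 drops to a single bond and C3-C1 drops to a single bond. At the transition state the labelled atoms bear 0.32 e less charge, signs aside, than at the reactant end of the path. Of every 100 steps computed alike whose labelled atoms bear over 0.10 e less charge, signs aside, at the transition state, acetonitrile in the conductor-like model lowers the barrier in 31, leaves it about the same in 35 and raises it in 34: this step is one of the 31 with the lower barrier; in SMD acetonitrile lowers this step's barrier.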